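Begin with the ring of five atoms in which the bonds change. Three of its atoms come from `c1ccc([N+:3](=[CH2:7])[O-:1])cc1`: O1, N3 and C7, linked in a row, with a formal positive charge on N3, a formal negative charge on O1 and a phenyl ring on N3, while C7 carries two hydrogens. The other two atoms come from `CS[C:5]#[C:2]C`: C5 and C2, joined by a triple bond, with a methylthio group on C5 and a methyl group on C2.

What has to happen when you bring these two molecules together? The two ends of the row, C7 and O1, each take a new bond to one carbon of the triple bond. Two bonds form, and none of the drawn bonds breaks. C7-N3 drops to a single bond, and C5-C2 ends up as the double bond of the new ring. Each product ring holds one oxygen, one nitrogen and three carbons, with N3 between O1 and C7.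

Now you can see the fork, as the triple bond has two different ends. On the methylthio-bearing carbon at carbon path, C7-C5 and O1-C2 form, giving `CS[C:5]1=[C:2](C)[O:1][N:3](c2ccccc2)[CH2:7]1`. Read that ring with care: the methylthio group stands on the ring carbon bonded to C7, and the methyl group on the ring carbon bonded to O1. On the methylthio-bearing carbon at oxygen path, C7-C2 and O1-C5 form, giving `CSC1=C(C)CN(c2ccccc2)O1`. There the two groups have traded places. Three things are open for you. How far have the new bonds come at each transition state? How high is each barrier? And what tells the two transition states apart?

Follow each path up to its transition state, and keep in mind that charges are IAO charges and bond orders are Wiberg bond orders in the IAO basis, at B3LYP-D3(BJ)/def2-SVP. C7-C5 has covered 30% of the way to its product bond order at the transition state of the methylthio-bearing carbon at carbon path, and O1-C2 has covered 25% of the way to its product bond order. Now turn to the other pair of new bonds. C7-C2 has covered 33% of the way to its product bond order at the transition state of the methylthio-bearing carbon at oxygen path, and O1-C5 has covered 23% of the way to its product bond order. As for where these saddle points stand, the transition state is early in both paths.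

How high are the two barriers? You need the convention for the energies here: energies are given in electronic energy at ωB97M-V/def2-TZVP//B3LYP-D3(BJ)/def2-SVP in the gas phase and a barrier is counted from the separated molecules, unless something else is named. Set the two paths side by side, and going from the methylthio-bearing carbon at carbon path to the methylthio-bearing carbon at oxygen path raises the barrier in electronic energy above the separated molecules at ωB97M-V/def2-TZVP//B3LYP-D3(BJ)/def2-SVP in the gas phase by 2.7 kcal/mol, from 8.3 kcal/mol to 11.0 kcal/mol. In the calculation, the methylthio-bearing carbon at carbon path is favoured over the methylthio-bearing carbon at oxygen path, of the paths computed.

And how do the two products compare? Here the reaction energy in electronic energy between the separate, relaxed molecules of the two sides at ωB97M-V/def2-TZVP//B3LYP-D3(BJ)/def2-SVP in the gas phase on the methylthio-bearing carbon at oxygen path, -53.3 kcal/mol, is higher than that on the methylthio-bearing carbon at carbon path, -55.3 kcal/mol.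

What tells the two transition states apart? Begin at the two atoms of the row that take the new bonds: the two paths are about the same in the charge on C7 and the charge on O1, all at the transition state. Now look at the two carbons of the triple bond. The optimised structures have C5 with a charge of -0.27 e at the transition state of the methylthio-bearing carbon at carbon path, beside C2 with a charge of 0.00 e. For the other path, you find C5 with a charge of -0.19 e at the transition state of the methylthio-bearing carbon at oxygen path, beside C2 with a charge of -0.08 e.

Finally, turn to the level used for the geometries: the barrier in electronic energy above the separated molecules at B3LYP-D3(BJ)/def2-SVP in the gas phase on the methylthio-bearing carbon at carbon path, 3.5 kcal/mol, is lower than that on the methylthio-bearing carbon at oxygen path, 5.2 kcal/mol.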